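What happens when this nitrone meets acrylamide, and how high is the barrier on the way to the product?

Let us begin with the groups, reading them from the reaction as drawn: `C/[N+:5]([O-:9])=[CH:3]/C1CC1.NC(=O)[CH:8]=[CH2:7]>>C[N:5]1[O:9][C@H:8](C(N)=O)[CH2:7][C@H:3]1C1CC1`. Take the nitrone on the left. N5 carries a methyl group, a formal positive charge and O9, and O9 carries the formal negative charge. N5 is double-bonded to C3, and C3 carries one hydrogen and a cyclopropyl group. So O9, N5 and C3 make a chain of three atoms, with a charged oxygen at one end and a carbon at the other. Now take acrylamide. C7 is a methylene end, double-bonded to C8, and C8 carries one hydrogen and the amide group.

Next, compare the right-hand side, atom by atom. C3 is now bonded to C7, and O9 is now bonded to C8. Walk around the product from N5 to O9, on to C8, C7 and C3, and back to N5: that is a ring of five atoms, closed by two new bonds. So C3-C7 forms, and O9-C8 forms in the same step. C3-N5 drops to a single bond, and C7-C8 drops to a single bond. The formal charges on N5 and O9 are gone in the product as drawn. The methyl group stays on N5, the cyclopropyl group stays on C3, and the amide group stays on C8, which is now the ring carbon next to O9. C3 and C8 are both drawn as stereocentres in the product.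

The transition state is endo, with the amide carbonyl group s-cis to the reacting C7-C8 double bond, and at the saddle point the reacting atoms form a ring of five atoms. The height of the barrier to that saddle point is a question for the calculation.

No structure was relaxed in a solvent: each number there rests on single points at the gas-phase geometries and is set against the gas phase; energies are electronic, at B3LYP-D3(BJ)/def2-SVP, the barrier counted from the complex of the two partners; 0.5 kcal/mol or less counts as about the same. For this step, the calculation finds a barrier of 13.9 kcal/mol in the gas phase. For acetonitrile, the conductor-like model raises the barrier by 0.6 kcal/mol; SMD raises it by 0.4 kcal/mol: the second counts as about the same as in the gas phase. For toluene, the conductor-like model raises the barrier by 0.4 kcal/mol; SMD raises it by 0.3 kcal/mol: both count as about the same as in the gas phase. In the conductor-like model the barrier comes out about the same in acetonitrile and in toluene: 0.2 kcal/mol apart. The charges are IAO charges. The labelled atoms are C3, N5 and O9 of the nitrone and C7 and C8 of acrylamide, where C3-C7 and O9-C8 form and C3-N5 and C7-C8 each drop to a single bond. The labelled atoms bear 0.27 e less charge, whatever its sign, at the transition state than at the reactant end of the path. In every 100 steps computed alike whose labelled atoms bear over 0.10 e less charge, signs aside, at the transition state, acetonitrile in the conductor-like model lowers the barrier in 31, raises it in 33 and leaves it about the same in 36: this step belongs to the 33 with the higher barrier; in SMD acetonitrile leaves this step's barrier about the same.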